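The groups next to the metal come first. `[Pd+:3](<-[OH:1][B-:2](O)([c:5]1ccc(F)cc1)O)([c:4]1n(-c2ccc(cc2)NC(c2ccncc2F)=O)nc(C(F)(F)F)c1)<-[P:6](C(C)(C)C)(C(C)(C)C)C(C)(C)C>>[Pd:3]([c:5]1ccc(F)cc1)([c:4]1cc(nn1-c1ccc(cc1)NC(c1c(cncc1)F)=O)C(F)(F)F)(<-[P:6](C(C)(C)C)(C(C)(C)C)C(C)(C)C)<-[OH:1][B:2](O)O` Pd3 carries tri-tert-butylphosphine through P6. A pyrazole ring sits on Pd3 through C4. That ring carries a trifluoromethyl group and a phenyl ring, and the phenyl ring leads through an amide to a fluoropyridine ring. The hydroxyl oxygen O1 also sits on Pd3, and it belongs to the borate. B2 holds two further hydroxyl groups and a fluorophenyl ring through C5. The drawing leaves it out, but C5 bridges B2 and Pd3 from the start. I trace a closed ring through Pd3, O1, B2 and C5. What happens here is the transmetalation of an aryl boronate to palladium. The bond Pd3-C5 is completed, and C5-B2 is lost. I take my figures from one source. A neural network potential named OrbMol v2 gave both geometries and energies.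

The forecaster saw a cationic palladium held by the phosphine, the electron-rich pyrazolyl carbon and the borate oxygen, with the ipso carbon already leaning on the metal through its π face, opposite the phosphine, and judged the system pre-organised, needing only a slide of that carbon from boron to palladium. An electron-rich borate meeting an electrophilic metal led the forecaster to anticipate a low barrier. The para fluorine was thought to sap the nucleophilicity of the aryl ring only a little, and it was set aside. The phosphine across from the entering site was taken to weaken the hold of the metal there and add some cost, while its large size was thought to leave an open pocket with little crowding in the plane. At the saddle point the forecaster placed the ipso carbon almost bonded to palladium, with its bond to boron stretched and the carbon pyramidalising between the two centres. The end was judged clearly downhill, as the gas-phase charge separation vanished, a strong metal-aryl sigma bond formed, and neutral boric acid stayed weakly attached through the oxygen, probably with a hydrogen bond as well.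

Now I open the calculation. The potential approximates ωB97M-V with def2-TZVPD. I begin with the ring atoms. Pd3-C5 goes from 2.33 Å through 2.17 Å in the transition state to 2.03 Å. C5-B2 passes from 1.65 Å at the start to 1.90 Å at the transition state. The guess for the forming bond at the saddle point, 2.22 Å, came out 0.05 Å too long. The forecast of 1.90 Å for the breaking bond at the transition state met the computed value. Pd3-O1 passes from 2.11 Å at the start to 2.14 Å in the transition state. At the start the angle Pd3-C5-B2 is 86°, at the saddle point 79°. Next I look around the metal. At the transition state the four atoms on Pd3 pair off, C5 across from P6 and O1 across from C4. The angle C4-Pd3-O1 moves from 164° at the start to 159° at the transition state and to 163° at the end. At the start Pd3-P6 is 2.38 Å, at the saddle point 2.40 Å, at the end 2.52 Å. Then I turn to the energies. Barriers start from the starting minimum, in gas-phase electronic energy. I read a barrier of 4.5 kcal/mol. The path was followed from a single initial conformer. On the barrier the forecaster gave 9.0 kcal/mol, which is 4.5 kcal/mol too high. The end lies 13.1 kcal/mol below the start. I also note a barrier of 17.6 kcal/mol for the way back. The guess for the end minus the start, -19.0 kcal/mol, lay 5.9 kcal/mol too low. I keep one limit in view. This is a single step of the cycle, from a complex treated as formed.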